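`[CH2:8]=[N+:2]=[N-:1].CC[C:3]#[C:5]C>>CC[C:3]1=[C:5](C)[N:1]=[N:2][CH2:8]1`

`COC(=O)[CH:8]=[N+:2]=[N-:1].CC[C:3]#[C:5]C>>CC[C:3]1=[C:5](C)[N:1]=[N:2][C@H:8]1C(=O)OC`

One class holds both reactions shown: taken from left to right as drawn, either one is a 1,3-dipolar cycloaddition of a diazo compound to an alkyne.

One group separates the two drawings: where the methoxycarbonyl member bears a methoxycarbonyl group on C8, the hydrogen member bears a hydrogen atom, and the other substituent on C8 is a hydrogen atom in both. The left-hand side of each reaction holds two molecules: the diazo compound, with its chain of C8, N2 and N1, and the alkyne, with its triple bond between C3 and C5. The right-hand side of each holds one molecule, a five-membered ring made up of C8, N2, N1, C5 and C3. Two bonds stand there that the left-hand side lacks: C8-C3 and N1-C5. C8-N2 drops to a single bond. C3-C5 is a triple bond on the left-hand side and a double bond on the right-hand side. The positive formal charge on N2 and the negative one on N1 are gone from the right-hand side. In the methoxycarbonyl member, the carbonyl carbon of the group is bonded directly to C8 on both sides, so the changed group stands on an atom whose bonds change. On the right-hand side, that atom is a ring atom joined to C3 and N2.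

Reactants and products keep the structures optimised at B3LYP-D3(BJ)/def2-SVP, at whichever level their energy is computed; lower means more negative or less positive, and a lower member is named only where the two differ by more than 1.0 kcal/mol; the reaction energies compared are electronic ones, for the gas phase; for both members the reaction energy is taken between the separate, relaxed molecules of the two sides, right-hand side less left-hand side.

The reaction energies at B3LYP-D3(BJ)/def2-SVP are -53.1 kcal/mol (the hydrogen member) and -45.3 kcal/mol (the methoxycarbonyl member); the difference comes to 7.8 kcal/mol, and the lower value belongs to the hydrogen member.

At B3LYP-D3(BJ)/def2-TZVP the hydrogen member shows a reaction energy of -48.6 kcal/mol, the methoxycarbonyl member one of -40.0 kcal/mol: a difference of 8.6 kcal/mol, and the hydrogen member lies lower.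

The difference, the methoxycarbonyl member's reaction energy less the hydrogen member's, is what a formal exchange would cost or give: the methoxycarbonyl member's reaction forwards together with the hydrogen member's backwards.

The step from B3LYP-D3(BJ)/def2-SVP to B3LYP-D3(BJ)/def2-TZVP changes the reaction energy of the hydrogen member by +4.5 kcal/mol and that of the methoxycarbonyl member by +5.3 kcal/mol: the difference goes from +7.8 kcal/mol to +8.6 kcal/mol, a change of 0.8 kcal/mol.

Within the class (566 counted pairs from 491 reactions), this change of level shifts a reaction energy by 5.3 kcal/mol and the difference within a pair by 0.6 kcal/mol, median sizes; in eight pairs out of ten the difference changes by at most 1.2 kcal/mol; ranking is possible at B3LYP-D3(BJ)/def2-SVP for 448 pairs: at B3LYP-D3(BJ)/def2-TZVP the ranking comes out the same in 390, opposite in 3, too close to call in 55; this pair is one of the pairs counted for the class.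

If a pair is a new one of this class, the difference at B3LYP-D3(BJ)/def2-SVP is kept as the estimate at B3LYP-D3(BJ)/def2-TZVP, with 1.2 kcal/mol either way covering eight cases out of ten; the lower member stays the lower in 390 of 448 pairs that can be ranked; one reaction energy alone shifts by 5.3 kcal/mol in the median, at least double the 0.6 kcal/mol of a difference; the accuracy of either level is not what these counts test.

The rule, applied to this pair, misses by 0.8 kcal/mol, within the 1.2 kcal/mol allowed; the ranking is the same both times: the hydrogen member lies lower at B3LYP-D3(BJ)/def2-SVP and at B3LYP-D3(BJ)/def2-TZVP.

How often such an estimate holds was counted on some computed cases of the class; for further cases it may hold less often.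

On the same geometries the more reliable ωB97M-V/def2-TZVP gives reaction energies of -55.7 kcal/mol for the hydrogen member and -48.3 kcal/mol for the methoxycarbonyl member.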